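Begin at the reactant end of the path and trust only the drawing: `O=[N+]([O-])c1ccc([C:6]#[N+:10][CH-:8]/[CH:4]=[CH:9]\[CH3:3])cc1>>O=[N+]([O-])c1ccc(/[CH:6]=[N:10]/[CH:8]=[CH:4]\[CH:9]=[CH2:3])cc1`. On the left, the benzene ring bears a nitro group and, opposite it, C6. C6 is triply bonded to N10, which carries the formal plus charge, and N10 is singly bonded to C8, which carries the formal minus charge. From C8 the chain goes on to C4, then by a double bond to C9, and ends in the methyl carbon C3, which holds H3. On the right, C6 bears the former H3 and the ring and is doubly bonded to N10; N10 is singly bonded to C8; C8 is doubly bonded to C4; C4 is singly bonded to C9; and C9 is doubly bonded to the methylene end C3.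

As drawn, from left to right, this step is a [1,6] shift of hydrogen from a methyl group, cis to the dipole on the far carbon of the vinyl group, to the nitrile carbon of a C-vinyl nitrile ylide, giving a 2-azatriene.

A sceptic checks the hydrogens: C3 has three on the left and two on the right, C6 none on the left and one on the right. H3-C3 breaks and H3-C6 forms, so H3 has to cross from one end of the chain to the other. C3-C9 rises to a double bond, C9-C4 drops to a single bond, and C4-C8 rises to a double bond. N10-C6 is drawn triple on the left and double on the right.

A drawing carries bonds; energies and bond orders need terms of their own. The level is B3LYP-D3(BJ)/def2-SVP in the gas phase, the energies are given in electronic energy and a barrier is counted from the minimum at the reactant end of the path, unless something else is named. The charges are IAO charges and the bond orders are of Wiberg's kind, in the IAO basis.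

Start with H3, drawn on C3, and with C6, the atom it must reach. How long are H3-C6 and H3-C3 at the reactant side of the stretch in which they change? 1% into the stretch of the path in which the bonds change, the electronic energy at B3LYP-D3(BJ)/def2-SVP in the gas phase stands at 4.6 kcal/mol above the minimum at the reactant end of the path; H3-C6 is 2.10 Å long (bond order 0.05), H3-C3 is 1.11 Å long (0.90).

C3 and C6 remain the atoms to watch. Where on the way does the transition state lie? The transition state is reached at 58% of the stretch of the path in which the bonds change.

How high is that transition state? The calculation gives a 10.9 kcal/mol barrier at B3LYP-D3(BJ)/def2-SVP in the gas phase, in electronic energy, above the minimum at the reactant end of the path. Beside it stands an 11.7 kcal/mol barrier at ωB97M-V/def2-TZVP//B3LYP-D3(BJ)/def2-SVP in the gas phase, in electronic energy, above the minimum at the reactant end of the path.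

Is this transition state early or late? Early or late is judged here by the bond orders: on average the two forming and breaking bonds have come 41% of their way at the transition state (early under 40%, late over 60%), which makes it central; the place on the way, in per cent of the stretch, is a second measure. The path has a single stage.

Back to H3 and its two carbons. Does C6 really hold H3 at the close of the stretch, or does C3 keep a share of it? 96% into the stretch of the path in which the bonds change, the electronic energy at B3LYP-D3(BJ)/def2-SVP in the gas phase stands at 6.3 kcal/mol below the minimum at the reactant end of the path; H3-C6 is 1.10 Å long (bond order 0.86), H3-C3 is 1.95 Å long (0.05). The path goes on beyond the point at 96% of that stretch: the energy there is still 11.7 kcal/mol above the minimum at the product end of the path. The step has a reaction energy of -18.0 kcal/mol at B3LYP-D3(BJ)/def2-SVP in the gas phase, in electronic energy, between the minima at the two ends of the path. On the same geometries the more reliable ωB97M-V/def2-TZVP gives this step a reaction energy of -25.1 kcal/mol.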